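`Br[C:2]#[N+:4][O-:3].COC[CH:8]=[CH2:7]>>COC[C@H:8]1[O:3][N:4]=[C:2](Br)[CH2:7]1`

`[CH:2]#[N+:4][O-:3].COC[CH:8]=[CH2:7]>>COC[C@H:8]1[O:3][N:4]=[CH:2][CH2:7]1`

Each of the two reactions drawn here, read from left to right, is a 1,3-dipolar cycloaddition of a nitrile oxide to an alkene.

The alkene is the same in the bromo member and the hydrogen member: the terminal methylene carbon C7 is doubly bonded to C8, and C8 carries a methoxymethyl group. The other partner in each is a nitrile oxide, the chain C2, N4, O3, with a formal positive charge on N4 and a formal negative charge on O3. Two bonds form in both reactions, C2-C7 and O3-C8, and no bond is drawn as breaking. C2-N4 is a triple bond in the nitrile oxide and a double bond in the product, and C7-C8 drops to a single bond. The one group that is changed sits on C2, a reacting atom that takes on the new bond to C7: bromine in the bromo member, hydrogen in the hydrogen member. Each product is an isoxazoline, a five-membered ring of O3, N4, C2, C7 and C8.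

Both members' barriers are counted from the separated molecules; a gap is called only where it is larger than 1.0 kcal/mol; both levels use one set of geometries, optimised at B3LYP-D3(BJ)/def2-SVP; the kind of energy and the medium stay the same throughout: electronic energy, in the gas phase. The barriers at B3LYP-D3(BJ)/def2-SVP are 5.2 kcal/mol for the bromo member and 9.6 kcal/mol for the hydrogen member; the gap is 4.4 kcal/mol, and the lower barrier is the bromo member's. At ωB97M-V/def2-TZVP the calculation gives 9.9 kcal/mol for the bromo member and 14.0 kcal/mol for the hydrogen member: the bromo member has the lower barrier, by 4.1 kcal/mol. Between B3LYP-D3(BJ)/def2-SVP and ωB97M-V/def2-TZVP the two barriers move by +4.7 kcal/mol (the bromo member) and +4.4 kcal/mol (the hydrogen member): the gap (the hydrogen member's barrier less the bromo member's) goes from +4.4 kcal/mol to +4.1 kcal/mol and so moves by 0.3 kcal/mol. Across 781 counted pairs of 884 reactions in this class, 4.8 kcal/mol is the median size of a barrier's move and 0.3 kcal/mol that of a gap's; eight of ten gaps move by 0.6 kcal/mol or less; counted over the 445 pairs whose gap is called at B3LYP-D3(BJ)/def2-SVP: the same order at ωB97M-V/def2-TZVP in 409, the other order in none, too close to call in 36; this pair is among those counted. Turning to a further pair of the class, the estimate of the gap at ωB97M-V/def2-TZVP is the gap at B3LYP-D3(BJ)/def2-SVP, to within 0.6 kcal/mol in eight cases of ten; a single barrier is another matter: its median move, 4.8 kcal/mol, is at least twice the gap's, 0.3 kcal/mol; how true either level is lies outside these numbers. The gap of this pair moves by 0.3 kcal/mol, which lies within the 0.6 kcal/mol that covers eight cases of ten; the bromo member has the lower barrier at B3LYP-D3(BJ)/def2-SVP and at ωB97M-V/def2-TZVP alike: the order holds.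

How often such an estimate holds was counted on some computed cases of the class; for further cases it may hold less often.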